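Notes to self, one step, start with the drawing. In `C[CH:2]1N[C:5]1(N)[OH:4]`, C5 carries an amino group and the hydroxyl oxygen O4, whose hydrogen is H4, and C5 shares a three-membered ring with C2 and a nitrogen. C2, next to it, carries a methyl group and one hydrogen. The other reactant, `[CH2:8]=[CH2:7]`, has only hydrogens on its two methylene ends, C7 and C8, joined by a double bond.

Now the product, `C[CH:2](N[C:5](N)=[O:4])[CH2:7][CH3:8]`. The ring is gone: C2-C5 breaks, and C2 keeps its methyl group and the nitrogen. C2-C7 forms, so the two carbons of the other reactant hang on C2 as a chain. O4-H4 breaks and C8-H4 forms, and C8 is the methyl end of that chain. C7-C8 drops to a single bond and C5-O4 rises to a double bond. C5 ends as a carbonyl carbon with its amino group and the former ring nitrogen. That makes two bonds forming and two breaking in this one step.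

The saddle point and the minima on both sides were optimised at B3LYP-D3(BJ)/def2-SVP in the gas phase, and at that saddle point the reacting atoms H4, O4, C5, C2, C7 and C8 form a ring of six atoms. How high is the barrier at the geometry's own level, and what does each other level give on those same structures?

Barriers are counted from the separated molecules; unless something else is named they are given in electronic energy, in the gas phase, at B3LYP-D3(BJ)/def2-SVP. For the geometry's own level, the calculation arrives at a barrier in electronic energy above the separated molecules at B3LYP-D3(BJ)/def2-SVP in the gas phase that comes to 35.7 kcal/mol.

Single points on those structures come next, and the first of them yields a barrier in electronic energy above the separated molecules at M06-2X/def2-TZVP//B3LYP-D3(BJ)/def2-SVP in the gas phase that comes to 45.9 kcal/mol. Set against B3LYP-D3(BJ)/def2-SVP, M06-2X/def2-TZVP//B3LYP-D3(BJ)/def2-SVP raises the barrier, counted from the separated molecules, by 10.2 kcal/mol, both in electronic energy in the gas phase.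

The second single point yields a barrier in electronic energy above the separated molecules at ωB97M-V/def2-TZVP//B3LYP-D3(BJ)/def2-SVP in the gas phase that comes to 46.8 kcal/mol. Set against B3LYP-D3(BJ)/def2-SVP, ωB97M-V/def2-TZVP//B3LYP-D3(BJ)/def2-SVP raises the barrier, counted from the separated molecules, by 11.0 kcal/mol, both in electronic energy in the gas phase.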